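The reactant `[CH2:6]=[C:7](C)[O:1][CH2:5][C:4]#[C:8]c1cccnc1` carries a methyl group on C7 and a pyridine ring on C8. C7 also bears O1 and is double-bonded to the methylene end C6. O1 leads to the methylene carbon C5, and C5 to C4, which is triple-bonded to C8. The atoms C6, C7, O1, C5, C4 and C8 thus make a chain of six atoms. Drawn with its labels, the step is `C[C:7](=[CH2:6])[O:1][CH2:5][C:4]#[C:8]c1cccnc1>>C[C:7]([CH2:6][C:8](c1cccnc1)=[C:4]=[CH2:5])=[O:1]`. The step drawn here, read from left to right, is a propargyl Claisen-type [3,3]-sigmatropic rearrangement to an allene.

Which bonds change? C6-C8 forms between the two ends of that chain, and O1-C5 breaks. C7-O1 rises to a double bond and C6-C7 drops to a single bond. C5-C4 gains double-bond character and C4-C8 drops to a double bond, so C8, C4 and C5 end as the allene.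

What should the path look like? From the structures the forecaster reasoned that the shift would be cyclic, with a single saddle point and no intermediate. The forecaster thought that the linear alkyne would have to bend, which should make the barrier slightly harder to pass than in the allyl case. The forecaster argued that the strong carbonyl would compensate, and it guessed a definite height for the barrier from these two effects. The forecaster reasoned that the polar ether bond would loosen readily, so O1-C5 should lengthen before C6-C8 would be substantially formed. The forecaster thought that a strongly exothermic step should place the transition state on the early side, and that bending the alkyne should pull it toward the centre; it concluded that the transition state would be central.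

Unless something else is named, an energy here is an electronic energy at B3LYP-D3(BJ)/def2-SVP in the gas phase and a barrier is counted from the minimum at the reactant end of the path. By bond order is meant the Wiberg bond order in the IAO basis.

How many stages does the path have? The blind forecast that the path would run in one stage holds: the path runs in one stage.

Where does the transition state lie? The transition state lies at 42% of the stretch of the path in which the bonds change. At C6-C8 and O1-C5, once 42% of the stretch of the path in which the bonds change lies behind, the electronic energy at B3LYP-D3(BJ)/def2-SVP in the gas phase has come to 25.4 kcal/mol above the minimum at the reactant end of the path; C6-C8 measures 2.17 Å (bond order 0.36), O1-C5 measures 1.77 Å (0.53). The blind forecast that the transition state would be central holds: early or late is judged here by the bond orders: on average the two forming and breaking bonds have come 40% of their way at the transition state (early under 40%, late over 60%), which makes it central; the place on the way, in per cent of the stretch, is a second measure.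

How high is the barrier? The calculation gives a 29.7 kcal/mol barrier in electronic energy above the minimum at the reactant end of the path at ωB97M-V/def2-TZVP//B3LYP-D3(BJ)/def2-SVP in the gas phase. Beside it stands a 25.4 kcal/mol barrier in electronic energy above the minimum at the reactant end of the path at B3LYP-D3(BJ)/def2-SVP in the gas phase. The blind forecast of 30.0 kcal/mol for the barrier in electronic energy above the minimum at the reactant end of the path at B3LYP-D3(BJ)/def2-SVP in the gas phase was 4.6 kcal/mol too high.

Do O1-C5 and C6-C8 change together or one after the other? O1-C5 has made half of its change by 46% of the stretch of the path in which the bonds change, and C6-C8 has made half of its change by 51% of that stretch. The blind forecast that O1-C5 would change before C6-C8 along the path stays open: the calculation does not settle it.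

Then, for C6-C8 and O1-C5, once 75% of the stretch of the path in which the bonds change lies behind, the electronic energy at B3LYP-D3(BJ)/def2-SVP in the gas phase has come to 8.8 kcal/mol above the minimum at the reactant end of the path; C6-C8 measures 1.80 Å (bond order 0.78), O1-C5 measures 2.12 Å (0.14).

The point at 75% of that stretch is not the path's end: its energy stands 33.2 kcal/mol above the minimum at the product end of the path. The step has a reaction energy that comes to -24.4 kcal/mol in electronic energy between the minima at the two ends of the path at B3LYP-D3(BJ)/def2-SVP in the gas phase.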